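`CC(=O)O/[CH:2]=[CH:3]\[CH:8]=[CH2:9].FC[CH:7]=[O:6]>>CC(=O)O[C@@H:2]1[CH:3]=[CH:8][CH2:9][C@@H:7](CF)[O:6]1`

`CO/[CH:2]=[CH:3]\[CH:8]=[CH2:9].FC[CH:7]=[O:6]>>CO[C@@H:2]1[CH:3]=[CH:8][CH2:9][C@@H:7](CF)[O:6]1`

The two reactions drawn here belong to one class: read from left to right, each is a hetero-Diels-Alder reaction of a diene with a heterodienophile.

The two structures differ at one place: the acetoxy member carries an acetoxy group on C2 of the diene, and the methoxy member carries a methoxy group there. In each member the group is joined to C2 through an oxygen atom, and C2 is a terminal carbon of the diene, an atom that gains a bond in the reaction. The rest of the drawing is common to both members. The diene is a chain of four carbons, C2, C3, C8 and C9, with double bonds at C3-C2 and C9-C8 and a methylene end at C9. The partner is fluoroacetaldehyde, whose carbonyl carbon C7 carries a fluoromethyl group and is double-bonded to O6. Two bonds form: C9-C7 and C2-O6. No bond breaks as drawn. C3-C2, C9-C8 and C7-O6 each drop to a single bond, and C8-C3 rises to a double bond. Each product is a six-membered ring of O6, C2, C3, C8, C9 and C7, with its one carbon-carbon double bond at C8-C3. In that ring, O6 links C2, which bears the varied group, to C7, which bears the fluoromethyl group.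

No lower barrier is named where the two lie within 1.0 kcal/mol; both members' barriers are counted from the separated molecules; no structure is optimised anew in the solvent model: the geometries are the gas-phase ones; the numbers compared are electronic energies at B3LYP-D3(BJ)/def2-SVP. In the gas phase one finds a barrier of 16.7 kcal/mol for the acetoxy member and of 11.4 kcal/mol for the methoxy member; between the two lies a gap of 5.3 kcal/mol, the methoxy member being the lower. In a conductor-like polarizable continuum model of acetonitrile the calculation gives 18.2 kcal/mol for the acetoxy member and 13.8 kcal/mol for the methoxy member: the two lie 4.4 kcal/mol apart, and the methoxy member has the lower barrier. The change from the gas phase to the conductor-like model of acetonitrile moves the acetoxy member's barrier by +1.5 kcal/mol and the methoxy member's by +2.4 kcal/mol; the gap between the two, counted as the methoxy member's barrier less the acetoxy member's, changes from -5.3 kcal/mol to -4.4 kcal/mol, by 0.9 kcal/mol. Taking the counted pairs of the class together, 1,468 pairs of 1,339 reactions, the sizes of the moves have these medians: 1.0 kcal/mol for a barrier, 0.6 kcal/mol for a gap; for eight of ten gaps the move is 1.4 kcal/mol or less; of the 1,079 pairs whose gap is called in the gas phase, the order in the conductor-like model of acetonitrile is the same in 1,009, the reverse in 3 and too close to call in 67; the class's count takes in this pair too. For a further pair of this class, the estimate of the gap in the conductor-like model of acetonitrile is the gap in the gas phase, to within 1.4 kcal/mol in eight cases of ten; the barriers themselves move somewhat further: 1.0 kcal/mol in the median against 0.6 kcal/mol, less than twice as far; these numbers are on the change of medium alone, not on how true the continuum model is. Worked on this pair: a move of 0.9 kcal/mol, within the allowance of 1.4 kcal/mol; the order of the two holds, with the methoxy member the lower in the gas phase as in the conductor-like model of acetonitrile.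

How often such an estimate holds was counted on some computed cases of the class; for further cases it may hold less often.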